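Student: When people quote "the barrier" of this step, which number do they mean?

Tutor: Begin with the ring of five atoms in which the bonds change, and read its labels off the reaction as drawn: `FC(F)(F)[C:6]#[N+:1][N-:9]c1ccccc1.COC[C:7]#[N:4]>>COC[c:7]1[n:9](-c2ccccc2)[n:1][c:6](C(F)(F)F)[n:4]1`. Three of those atoms, C6, N1 and N9, come from `FC(F)(F)[C:6]#[N+:1][N-:9]c1ccccc1`, and the other two, C7 and N4, come from `COC[C:7]#[N:4]`. C6 bears the trifluoromethyl group, N9 bears the phenyl ring, and C7 bears the methoxymethyl group. Two bonds form, C6-N4 and N9-C7.

The step drawn here, read from left to right, is a 1,3-dipolar cycloaddition of a nitrile imine to a cyano group.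

So how high is the saddle point, in which kind of energy, and above which starting point? Several answers are correct, and each needs its label. Unless something else is named, barriers are counted from the separated molecules and given in electronic energy, in the gas phase, at ωB97M-V/def2-TZVP//B3LYP-D3(BJ)/def2-SVP. Start from the bare electronic energy, where the step has a 5.9 kcal/mol barrier at ωB97M-V/def2-TZVP//B3LYP-D3(BJ)/def2-SVP in the gas phase, in electronic energy, above the separated molecules.

The next kind of energy carries a 6.4 kcal/mol barrier at ωB97M-V/def2-TZVP//B3LYP-D3(BJ)/def2-SVP in the gas phase, in electronic energy with zero-point energy, above the separated molecules. The enthalpy of activation is the heat content of the saddle point minus that of the starting molecules at a chosen temperature. For this step the calculation has a 6.2 kcal/mol barrier at ωB97M-V/def2-TZVP//B3LYP-D3(BJ)/def2-SVP in the gas phase, in enthalpy, above the separated molecules. Then comes an 18.9 kcal/mol barrier at ωB97M-V/def2-TZVP//B3LYP-D3(BJ)/def2-SVP in the gas phase, in free energy (harmonic, 1 atm), above the separated molecules. A new treatment of the low modes gives a 19.9 kcal/mol barrier at ωB97M-V/def2-TZVP//B3LYP-D3(BJ)/def2-SVP in the gas phase, in free energy (low modes after Grimme, 1 atm), above the separated molecules. The standard state is the remaining switch. For the harmonic treatment, the step shows a 17.0 kcal/mol barrier at ωB97M-V/def2-TZVP//B3LYP-D3(BJ)/def2-SVP in the gas phase, in free energy (harmonic, 1 M), above the separated molecules. With the low modes treated anew, the step shows an 18.0 kcal/mol barrier at ωB97M-V/def2-TZVP//B3LYP-D3(BJ)/def2-SVP in the gas phase, in free energy (low modes after Grimme, 1 M), above the separated molecules.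

Now the starting point. Up to here, every count began at the separated molecules. The two partners also form a complex, and this minimum at the reactant end of the path is a starting point of its own. From it, the calculation gives a 10.7 kcal/mol barrier at ωB97M-V/def2-TZVP//B3LYP-D3(BJ)/def2-SVP in the gas phase, in electronic energy, above the complex of the two partners. How do the two zeros compare at the level used for the geometries? Counted from the complex of the two partners the barrier in electronic energy at B3LYP-D3(BJ)/def2-SVP in the gas phase is 6.2 kcal/mol higher than counted from the separated molecules. Keep basis-set superposition in mind: with a double-zeta basis, partners that sit close use each other's basis functions, so the complex and the saddle point both come out a few kcal/mol too low relative to the separated molecules.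

Where does the step lead? It ends with a reaction energy of -76.7 kcal/mol at B3LYP-D3(BJ)/def2-SVP in the gas phase, in electronic energy, between the minima at the two ends of the path. The final count has a reaction energy of -81.3 kcal/mol at ωB97M-V/def2-TZVP//B3LYP-D3(BJ)/def2-SVP in the gas phase, in electronic energy, between the minima at the two ends of the path.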